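In `C/[N:5]=[C:1](\CC#N)[O:2][C:3](C)=O>>C[N:5]([C:1](CC#N)=[O:2])[C:3](C)=O`, which bonds have to be made and broken? N5-C3 has to be made, and O2-C3 has to be broken. The step drawn here, read from left to right, is a Mumm rearrangement.

What are you looking at on the left? The reactant is an open chain. N5 is double-bonded to C1 and bears a methyl group, and C1 also carries O2 and a cyanomethyl group. O2 links C1 to C3, and C3 is the carbonyl carbon of an acetyl group.

What stands on the right? The product is an imide. N5 now has three carbon partners: its methyl carbon, C1 and C3. Which atom changes its partner? C3 passes from O2 to N5, taking its methyl group and its carbonyl oxygen with it. And what happens at C1? C1-N5 drops to a single bond, and C1-O2 rises to a double bond. O2 is now a carbonyl oxygen, and C1 is the carbonyl carbon of a cyanoacetyl group on N5.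

Each barrier stands above the reactant at its lowest located minimum; all barriers rest on electronic energies from B3LYP-D3(BJ)/def2-SVP; no structure was relaxed in a solvent model: each such model acts on the gas-phase geometries as they are. For this step the calculation gives a barrier of 18.8 kcal/mol in a conductor-like polarizable continuum model of acetonitrile and of 18.2 kcal/mol in the SMD (solvation model based on density) continuum model of acetonitrile: the change of model shifts the barrier by -0.6 kcal/mol. Among the steps counted for the class, 155 in all, the median shift of the barrier is -0.5 kcal/mol; eight of ten lie between -0.8 kcal/mol and -0.3 kcal/mol; this step is one of the counted; it lies within that span. Where a further step of this class comes in, the estimate of the barrier in the SMD model of acetonitrile is the value in the conductor-like model of acetonitrile less 0.5 kcal/mol; that estimate has a margin of 0.3 kcal/mol, the farthest that the span runs from its median; the margin is on the shift alone, not on how true either model is; more than half of the median shift is margin here (0.3 kcal/mol of 0.5 kcal/mol): the direction carries to a further step, the size much less so. Worked through for this step, 18.8 kcal/mol less 0.5 kcal/mol equals 18.3 kcal/mol, beside 18.2 kcal/mol computed in the SMD model of acetonitrile, and that leaves 0.1 kcal/mol, inside the margin; the barrier in the conductor-like model of acetonitrile, left as it is, lies 0.6 kcal/mol from the value computed in the SMD model of acetonitrile.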